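For the step `Cl[C:2]1=[CH:8][CH:4]=[CH:3]C1.Fc1ccc([CH:9]=[O:1])cc1>>Fc1ccc([C@@H:9]2[C@@:2]3(Cl)C[C@H:3]([CH:4]=[CH:8]3)[O:1]2)cc1`, do the two new bonds grow in one movement, and how high is the barrier?

As drawn, from left to right, this step is a hetero-Diels-Alder reaction of a diene with a heterodienophile. Partner A is `Cl[C:2]1=[CH:8][CH:4]=[CH:3]C1`, which bears C2, C3, C4 and C8, and partner B is `[O:1]=[CH:9]c1ccc(F)cc1`, which bears O1 and C9.

Start from the drawn structures. Partner A is a ring of five carbons. Chlorine sits on C2, C2 is double-bonded to C8, C8 is single-bonded to C4, C4 is double-bonded to C3, and a methylene carbon links C3 back to C2. Partner B has a carbon-oxygen double bond, C9-O1, and C9 also carries a hydrogen and a benzene ring with fluorine at the position opposite. Two bonds form, C2-C9 and C3-O1, and they close a new ring through C2, C9, O1, C3, C4 and C8. C2-C8 and C4-C3 each drop to a single bond, C8-C4 rises to a double bond, and C9-O1 drops to a single bond. The reacting ends differ: C2 bears chlorine and C3 bears hydrogen, while C9 bears the benzene ring and O1 bears no group. Does that difference show in the two new bonds?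

The transition state is endo, and its reacting atoms form a ring of six atoms. The optimised structure has 2.05 Å for C2-C9 and 1.92 Å for C3-O1 at the transition state. The product has C2-C9 measuring 1.58 Å at the product end of the path and C3-O1 measuring 1.46 Å.

By bond order is meant the Wiberg bond order in the IAO basis, by charge the IAO charge, at B3LYP-D3(BJ)/def2-SVP. How far along is each new bond? C2-C9 stands at 49% of its change in bond order at the transition state, and C3-O1 stands at 48% of its change in bond order. At the transition state, C2-C9 and C3-O1 are about equally far along, and the transition state is central. Along the path C2-C9 and C3-O1 change together, and the path has a single stage. The saddle point carries a synchronicity of 0.99 at the transition state.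

And the bonds that were already there? Partner A has a bond order of 1.50 for C8-C4 at the transition state, a bond order of 1.30 for C2-C8 and a bond order of 1.33 for C4-C3. Partner B has a bond order of 1.35 for C9-O1.

What happens to the charge at the ends of the new bonds? Partner B starts with C9 with a charge of 0.25 e at the reactant end of the path and then has C9 with a charge of 0.13 e at the transition state. Partner A starts with C3 with a charge of -0.14 e at the reactant end of the path and then has C3 with a charge of 0.03 e at the transition state.

Now the cost. In what follows, unless the sentence names something else, read every energy as free energy (harmonic, 1 atm) at ωB97M-V/def2-TZVP on geometries from B3LYP-D3(BJ)/def2-SVP in the gas phase and every barrier as measured from the separated molecules. The calculation gives a barrier that comes to 34.8 kcal/mol in free energy (harmonic, 1 atm) above the separated molecules at ωB97M-V/def2-TZVP//B3LYP-D3(BJ)/def2-SVP in the gas phase.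

What does it take to bend each partner into shape? The electronic distortion energy of partner B at B3LYP-D3(BJ)/def2-SVP in the gas phase, 13.0 kcal/mol, is smaller than that of partner A, 26.0 kcal/mol. The 26.0 kcal/mol of electronic energy to distort partner A, the 13.0 kcal/mol of electronic energy to distort partner B and the electronic interaction energy of -22.9 kcal/mol between them add up to the barrier of 16.1 kcal/mol in electronic energy above the separated molecules at B3LYP-D3(BJ)/def2-SVP in the gas phase.

Where does the step end? The step closes with a reaction energy that comes to 8.3 kcal/mol in free energy (harmonic, 1 atm) between the separate, relaxed molecules of the two sides at ωB97M-V/def2-TZVP//B3LYP-D3(BJ)/def2-SVP in the gas phase.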